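What has to be known before anything else? The structures: `C1CC[CH:9][N:2]1c1c2c([nH]cc2)ncn1.O(C(=O)[CH:5]=[CH2:1])C>>n1cnc2c(c1[N:2]1[C@H:9](CCC1)[CH2:1][CH:5]C(=O)OC)cc[nH]2`. The forecaster reasoned at once that C9 would be a nucleophilic radical, because the lone pair on N2 could donate into its half-filled orbital. It reasoned that the electron-poor ring on N2 would weaken that donation. And the other partner? The acrylate should be a good polar partner, with a low-lying acceptor orbital and its largest coefficient at C1. The forecaster expected the step to be clearly exothermic, since a carbon-carbon sigma bond would replace a pi bond. It expected that to place the transition state early. What would the barrier have to pay for? C9 would need to pyramidalise a little and would lose some nitrogen stabilisation. Polar stabilisation of the transition state should keep the barrier down. The forecaster argued that attraction within the associated pair would be partly lost at the transition state, and that this would raise the barrier somewhat. What of the forming bond? An early transition state should leave C9-C1 long.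

What do the structures fix, apart from any reasoning? C9-C1 forms. C1 is the terminal carbon of the alkene, and C5 bears the ester group. In the product C1-C5 falls to a single bond. The saturated ring of the substrate has five atoms. The change drawn is an attack of a carbon radical on an alkene that bears an acceptor group.

Where do the numbers come from? A neural network potential named OrbMol v2 gave energies and coordinates. The scale is gas-phase electronic energy, from the complex of both partners.

How high is the step, then? The calculation finds a barrier of 3.8 kcal/mol. The blind forecast of 7.0 kcal/mol for the barrier lies 3.2 kcal/mol over the calculated value. What is the energy of the whole step? Here the calculation yields a reaction energy of -19.5 kcal/mol, between the minima at either end. A single conformer and arrangement of the partners was followed, and a lower one is not ruled out.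

Now the geometry, one bond at a time. What of the alkene bond C1-C5? The optimised structures give a C1-C5 distance of 1.33 Å at the path's start, a C1-C5 distance of 1.36 Å in the transition structure and a C1-C5 distance of 1.48 Å at the product end of the path. What of C9-N2, the bond beside the radical centre? Here the geometries hold a C9-N2 distance of 1.37 Å at the path's start, a C9-N2 distance of 1.38 Å at the transition state and a C9-N2 distance of 1.46 Å at the product end of the path. The question that remains concerns the bond that forms, C9-C1. The calculation returns a C9-C1 separation of 1.55 Å at the path's product end and a C9-C1 distance of 2.29 Å at the saddle. The forecast of 2.32 Å for C9-C1 is 0.03 Å longer than the calculated value. The potential mimics ωB97M-V/def2-TZVPD.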